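`C1CC(/[C:6]([CH3:1])=[CH:9]/[CH:5]=[O:7])C1>>C1CC([C:6](=[CH2:1])/[CH:9]=[CH:5]\[OH:7])C1`

`CC(C)C/[C:6]([CH3:1])=[CH:9]/[CH:5]=[O:7]>>CC(C)C[C:6](=[CH2:1])/[CH:9]=[CH:5]\[OH:7]`

One class holds both reactions shown: taken from left to right as drawn, either one is a [1,5] sigmatropic shift of hydrogen from a methyl group, cis to the carbonyl group, to the oxygen of an enone or enal, giving a dienol.

The one change between the two structures is the group on C6: the cyclobutyl member carries a cyclobutyl group there, and the isobutyl member an isobutyl group. On the left-hand side of each reaction stands an enal, in which C6 bears the methyl carbon C1 and is double-bonded to C9, while C9 is joined to the aldehyde carbon C5, with O7 as its oxygen. On the right-hand side stands a dienol, with a methylene end at C1 and a hydroxyl group on C5. In both reactions H1-O7 forms and H1-C1 breaks. C1-C6 rises to a double bond, C9-C5 rises to a double bond, C6-C9 drops to a single bond and C5-O7 drops to a single bond. On each side of both reactions, the changed group sits directly on C6, an atom whose bonds change.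

In the solvent model no structure is relaxed again: reactants and products stand as optimised in the gas phase; one definition serves both members: right-hand side less left-hand side, taken between the reactant and the product, each at its lowest located minimum; neither the kind of energy nor the level changes: each number is an electronic reaction energy at B3LYP-D3(BJ)/def2-SVP; reaction energies are ranked with their signs, the more negative being the lower, and not ranked at 1.0 kcal/mol or less apart.

Taken in the gas phase, the reaction energy is 11.0 kcal/mol in the cyclobutyl member's case and 12.0 kcal/mol in the isobutyl member's: a difference of 1.0 kcal/mol, too close to call.

The cyclobutyl member has a reaction energy of 11.3 kcal/mol in a conductor-like polarizable continuum model of toluene, the isobutyl member one of 12.4 kcal/mol: the cyclobutyl member is lower in reaction energy by 1.1 kcal/mol.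

The difference, the isobutyl member's reaction energy less the cyclobutyl member's, is itself a reaction energy: that of a formal exchange, the isobutyl member's reaction run forwards and the cyclobutyl member's run backwards.

The shifts from the gas phase to the conductor-like model of toluene are +0.3 kcal/mol (the cyclobutyl member) and +0.4 kcal/mol (the isobutyl member); that takes the difference from +1.0 kcal/mol to +1.1 kcal/mol: a change of 0.1 kcal/mol.

Within the class (75 counted pairs from 67 reactions), this change of medium shifts a reaction energy by 0.3 kcal/mol and the difference within a pair by 0.1 kcal/mol, median sizes; in eight pairs out of ten the difference changes by at most 0.3 kcal/mol; ranking is possible in the gas phase for 44 pairs: in the conductor-like model of toluene the ranking comes out the same in 42, opposite in none, too close to call in 2; this pair was itself counted.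

For a pair of the class that was not counted, no correction is applied: the difference in the gas phase is taken over in the conductor-like model of toluene, and eight times out of ten that misses by 0.3 kcal/mol or less; in 42 of the 44 ranked pairs the lower member stays the same; single reaction energies are shifted at least twice as much, 0.3 kcal/mol against 0.1 kcal/mol in the median; what is measured is the change of medium, not the error of the continuum model.

In this pair the difference changes by 0.1 kcal/mol, within the rule's 0.3 kcal/mol; the call is too close in the gas phase; in the conductor-like model of toluene the lower reaction energy belongs to the cyclobutyl member.

How often such an estimate holds was counted on some computed cases of the class; for further cases it may hold less often.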